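`CC(=O)/[CH:8]=[N+:7](/C)[O-:9].COC(=O)[CH:3]=[CH2:4]`

Student: When this nitrone adds to methyl acrylate, what happens to the bonds along the way, and how high is the climb?

Tutor: Start with the bonds. C8-C3 forms and O9-C4 forms; those are the new links. C8-N7 drops to a single bond, and C3-C4 drops to a single bond as well. Now the molecules themselves. The nitrone is `CC(=O)/[CH:8]=[N+:7](/C)[O-:9]`: C8 carries an acetyl group and is doubly bonded to N7, which bears a methyl group and a formal positive charge, while O9 bears the formal negative charge. The alkene is `COC(=O)[CH:3]=[CH2:4]`: C3 carries the methyl ester group and C4 is the methylene end. The product, `COC(=O)[C@@H:3]1[C@@H:8](C(C)=O)[N:7](C)[O:9][CH2:4]1`, holds a ring made of C3, C8, N7, O9 and C4, with the acetyl group on C8 next to the ester group on C3. In the calculation the reacting atoms form a ring of five atoms at the transition state, and the arrangement is endo.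

That leaves several questions open. Where do the atoms stand at the start of the stretch in which the bonds change, and what has it cost to get there? Where along that stretch does the transition state lie? How high is the barrier?

Two conventions come in here, since we are about to read energies and bond orders. On the energies: energies are given in electronic energy at B3LYP-D3(BJ)/def2-SVP in the gas phase, unless something else is named, and a barrier is counted from the complex of the two partners. On the bonds: the bond orders are of Wiberg's kind, in the IAO basis.

Look at the reactant end, and keep your eye on the two gaps, carbon to carbon and oxygen to carbon. The computed path shows that at 3% of the stretch of the path in which the bonds change the electronic energy at B3LYP-D3(BJ)/def2-SVP in the gas phase is 2.9 kcal/mol above the complex of the two partners, with C8-C3 at 2.88 Å (bond order 0.03), O9-C4 at 2.51 Å (0.07).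

Next, move toward the middle of the stretch and watch the same two distances and their bond orders, along with the energy. There, at 51% of that stretch the energy is 13.5 kcal/mol, with C8-C3 at 2.31 Å (bond order 0.27), O9-C4 at 1.96 Å (0.41).

How many stages does the change take? Along the path the bonds change in one stage.

Where is the top? In the calculation the transition state comes at 57% of the stretch of the path in which the bonds change. As for its character, judged by how far the bond changes have come, the transition state is central.

You also asked how each new bond fares on its own. For the carbon-carbon link, C8-C3 is half changed at 67% of the stretch of the path in which the bonds change. For the oxygen-carbon link, O9-C4 is half changed at 55% of that stretch.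

Now the height itself. The path's own top gives a barrier of 13.9 kcal/mol in electronic energy above the complex of the two partners at B3LYP-D3(BJ)/def2-SVP in the gas phase. A second energy evaluation on the same geometries yields a barrier of 14.2 kcal/mol in electronic energy above the complex of the two partners at ωB97M-V/def2-TZVP//B3LYP-D3(BJ)/def2-SVP in the gas phase.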